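`CC[C@@:9]1(C(F)(F)F)[CH2:4][C:5](=O)[O:2]1`

C4-C9 and O2-C5 are the bonds to look at in `CC[C@@:9]1(C(F)(F)F)[CH2:4][C:5](=O)[O:2]1>>CC[C:9](C(F)(F)F)=[O:2].O=[C:5]=[CH2:4]`.

As drawn, from left to right, this step is a [2+2] cycloreversion of a beta-lactone to a ketene and a carbonyl compound.

What stands on the left? One molecule, `CC[C@@]1(C(F)(F)F)CC(=O)O1`, whose ring has four atoms: three carbons and one oxygen.

What sits at the atoms of that ring? C9 is a stereocentre and carries an ethyl group and a trifluoromethyl group. C4 is a methylene carbon. C5 is a carbonyl carbon, with an oxygen outside the ring. O2 is the ring oxygen.

What stands on the right? Two molecules, each drawn neutral. The ketone `CC[C:9](=[O:2])C(F)(F)F` holds C9 and O2, and the ketene `[CH2:4]=[C:5]=O` holds C4 and C5, with C4 as its methylene end.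

Which bonds are gone? C4-C9 breaks, and O2-C5 breaks. The ring is open on the right, and its two halves are separate molecules.

Which bonds are new? No two atoms that stand apart on the left are joined on the right. C9-O2 rises to a double bond, the carbonyl group of the ketone. C4-C5 rises to a double bond, the carbon-carbon bond of the ketene.

Which oxygen ends up where? The ketone's oxygen is O2, from the ring. The ketene's oxygen is the one that stood outside the ring on C5.

What becomes of the stereocentre? As a carbonyl carbon, C9 is no stereocentre on the right.

A single level serves throughout, B3LYP-D3(BJ)/def2-SVP in the gas phase, for geometries and harmonic frequencies too; both reaction energies are taken between the separate, relaxed molecules of the two sides, the reactant side's energy being taken off the product side's; the class is one in which one molecule becomes two; 298.15 K, every species an ideal gas at 1 atm.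

A correction of -18.5 kcal/mol leads from this step's reaction energy of 33.0 kcal/mol in electronic energy to 14.5 kcal/mol in free energy.

By itself the entropy term is -14.7 kcal/mol: each of the two products has translation and rotation of its own, where the one reactant had a single share; the remaining -3.8 kcal/mol of the correction comes from zero-point energy and thermal enthalpy.

Across all classes, over 8,144 computed steps in which one molecule becomes two (none larger than 24 non-hydrogen atoms), the correction has a median of -15.1 kcal/mol, and four in five lie between -17.1 kcal/mol and -13.3 kcal/mol; where no class is known, take 15.1 kcal/mol off the electronic reaction energy and keep a margin of 2.0 kcal/mol. The margin is too narrow for some kinds of splitting, though, which take off about 18 kcal/mol.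

Among 167 counted steps of this class the median correction is -17.5 kcal/mol; -18.4 kcal/mol to -16.9 kcal/mol holds four in five; this step lies under that range.

The reaction energy in free energy of a further step of this class is estimated by its electronic reaction energy less 17.5 kcal/mol, the margin being 0.9 kcal/mol (how far that range reaches from its median); what the margin covers is the correction's spread, not the error of a reaction energy.

On this step, by the count of molecules alone, 33.0 kcal/mol less 15.1 kcal/mol gives 17.9 kcal/mol, 3.4 kcal/mol from the computed 14.5 kcal/mol: outside the count's margin of 2.0 kcal/mol.

The class's rule, worked likewise: 33.0 kcal/mol less 17.5 kcal/mol gives 15.5 kcal/mol, 1.0 kcal/mol from the computed 14.5 kcal/mol, outside the class's margin of 0.9 kcal/mol; of the two the class's rule lands nearer.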